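`N#C/[CH:6]=[CH:8]/[CH:4]=[CH2:2].O=C(C(F)(F)F)[CH:5]=[CH2:7]`

Bonds to make: C2-C7 forms and C6-C5 forms. No bond is broken outright. C2-C4 drops to a single bond, C8-C6 drops to a single bond, C7-C5 drops to a single bond, and C4-C8 rises to a double bond.

The diene is `N#C/[CH:6]=[CH:8]/[CH:4]=[CH2:2]`, with the cyano group on C6 and a plain methylene end at C2. The other partner is `O=C(C(F)(F)F)[CH:5]=[CH2:7]`, with the trifluoroacetyl group on C5 and a methylene end at C7. So the two unsubstituted ends join each other, and the two substituted carbons join each other. The product `N#C[C@@H:6]1[CH:8]=[CH:4][CH2:2][CH2:7][C@H:5]1C(=O)C(F)(F)F` is a cyclohexene with the cyano group and the trifluoroacetyl group on neighbouring ring carbons.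

At the saddle point the reacting atoms form a ring of six atoms; the shape is exo, with the diene s-cis. All geometries, the saddle point and the minima on both sides, were optimised at B3LYP-D3(BJ)/def2-SVP; each other level is a single point on those geometries.

Convention for these notes: energies are given in electronic energy at B3LYP-D3(BJ)/def2-SVP in the gas phase, unless something else is named, and a barrier is counted from the separated molecules.

How high is the barrier at the geometry's own level, and what does the reaction give back? The optimised structures yield a barrier in electronic energy above the separated molecules at B3LYP-D3(BJ)/def2-SVP in the gas phase that comes to 8.2 kcal/mol. Beside it stands a reaction energy of -40.2 kcal/mol in electronic energy between the separate, relaxed molecules of the two sides at B3LYP-D3(BJ)/def2-SVP in the gas phase.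

What does the same step cost at the other levels? Start with the closest name. The single points give a barrier in electronic energy above the separated molecules at B3LYP/def2-SVP//B3LYP-D3(BJ)/def2-SVP in the gas phase that comes to 17.9 kcal/mol. As a shift, set against B3LYP-D3(BJ)/def2-SVP, B3LYP/def2-SVP//B3LYP-D3(BJ)/def2-SVP raises the barrier, counted from the separated molecules, by 9.8 kcal/mol, both in electronic energy in the gas phase.

Next the three levels that share one name and differ in basis set. With the geometry's own basis set I get a barrier in electronic energy above the separated molecules at ωB97X-D/def2-SVP//B3LYP-D3(BJ)/def2-SVP in the gas phase that comes to 12.8 kcal/mol. Then comes a barrier in electronic energy above the separated molecules at ωB97X-D/6-311+G(d,p)//B3LYP-D3(BJ)/def2-SVP in the gas phase that comes to 15.2 kcal/mol. For that one, set against B3LYP-D3(BJ)/def2-SVP, ωB97X-D/6-311+G(d,p)//B3LYP-D3(BJ)/def2-SVP raises the barrier, counted from the separated molecules, by 7.0 kcal/mol, both in electronic energy in the gas phase. The third of them has a barrier in electronic energy above the separated molecules at ωB97X-D/def2-TZVP//B3LYP-D3(BJ)/def2-SVP in the gas phase that comes to 16.7 kcal/mol, with a reaction energy of -41.7 kcal/mol in electronic energy between the separate, relaxed molecules of the two sides at ωB97X-D/def2-TZVP//B3LYP-D3(BJ)/def2-SVP in the gas phase.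

The remaining level in the set returns a barrier in electronic energy above the separated molecules at ωB97M-V/def2-TZVP//B3LYP-D3(BJ)/def2-SVP in the gas phase that comes to 16.7 kcal/mol. Its shift for my notes: set against B3LYP-D3(BJ)/def2-SVP, ωB97M-V/def2-TZVP//B3LYP-D3(BJ)/def2-SVP raises the barrier, counted from the separated molecules, by 8.5 kcal/mol, both in electronic energy in the gas phase.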